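`c1ccc(C/[CH:3]=[S+:5]/[O-:2])cc1.CC(=O)[C:7]#[CH:8]`

When people quote "the barrier" of this step, which number do they mean?

Let us start with the ring of five atoms in which the bonds change: C3, S5, O2, C8 and C7, in the step `c1ccc(C/[CH:3]=[S+:5]/[O-:2])cc1.CC(=O)[C:7]#[CH:8]>>CC(=O)[C:7]1=[CH:8][O:2][S:5][C@@H:3]1Cc1ccccc1`. As drawn, from left to right, this step is a 1,3-dipolar cycloaddition of a sulfine (a thiocarbonyl oxide) to an alkyne. C3 and S5 are the carbon and sulfur of the sulfine, and O2 is its oxygen. C7 and C8 are the two alkyne carbons, and C7 carries the acetyl group. Two bonds form, C3-C7 and O2-C8. C3-S5 drops to a single bond, and C7-C8, triple in the alkyne, is a double bond in the product.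

Everything you will hear about the barrier concerns one saddle point on this path. So three questions come up. How high is the climb to that saddle point? Which kind of energy is the height given in? From which zero is it counted?

To fix a common footing, the level is ωB97M-V/def2-TZVP//B3LYP-D3(BJ)/def2-SVP in the gas phase and the energies are given in electronic energy, unless something else is named; a barrier is counted from the separated molecules. On that footing the step has a 15.1 kcal/mol barrier in electronic energy above the separated molecules at ωB97M-V/def2-TZVP//B3LYP-D3(BJ)/def2-SVP in the gas phase.

Now take the kinds of energy one at a time, keeping the separated molecules as the zero. The zero-point correction brings a 16.3 kcal/mol barrier in electronic energy with zero-point energy above the separated molecules at ωB97M-V/def2-TZVP//B3LYP-D3(BJ)/def2-SVP in the gas phase. Enthalpy comes next, with a 15.8 kcal/mol barrier in enthalpy above the separated molecules at ωB97M-V/def2-TZVP//B3LYP-D3(BJ)/def2-SVP in the gas phase. The step to free energy gives a 29.5 kcal/mol barrier in free energy (harmonic, 1 atm) above the separated molecules at ωB97M-V/def2-TZVP//B3LYP-D3(BJ)/def2-SVP in the gas phase. Free energy also leans on the treatment of the low modes, and here the calculation has a 30.3 kcal/mol barrier in free energy (low modes after Grimme, 1 atm) above the separated molecules at ωB97M-V/def2-TZVP//B3LYP-D3(BJ)/def2-SVP in the gas phase.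

One more choice remains. A standard state names the fixed concentration of each dissolved species to which a free energy refers. Moving to that reference gives a 27.6 kcal/mol barrier in free energy (harmonic, 1 M) above the separated molecules at ωB97M-V/def2-TZVP//B3LYP-D3(BJ)/def2-SVP in the gas phase and a 28.5 kcal/mol barrier in free energy (low modes after Grimme, 1 M) above the separated molecules at ωB97M-V/def2-TZVP//B3LYP-D3(BJ)/def2-SVP in the gas phase.

Then there is the zero itself. The two molecules can meet before the ring forms. A second count starts there, and the step has a 21.6 kcal/mol barrier in electronic energy above the complex of the two partners at ωB97M-V/def2-TZVP//B3LYP-D3(BJ)/def2-SVP in the gas phase. For free energy, the same zero carries a 23.9 kcal/mol barrier in free energy (harmonic, 1 atm) above the complex of the two partners at ωB97M-V/def2-TZVP//B3LYP-D3(BJ)/def2-SVP in the gas phase. How far apart do the two zeros lie? Counted from the complex of the two partners the barrier in electronic energy at B3LYP-D3(BJ)/def2-SVP in the gas phase is 10.7 kcal/mol higher than counted from the separated molecules. The depth of the complex is no sharp number here: in a double-zeta basis close partners borrow each other's basis functions, and that lowers both the complex and the transition state by a few kcal/mol against the separated molecules.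

Where does the step lead, once the ring has closed? The step has a reaction energy of -55.5 kcal/mol in electronic energy between the minima at the two ends of the path at ωB97M-V/def2-TZVP//B3LYP-D3(BJ)/def2-SVP in the gas phase. The path also has a reaction energy of -65.8 kcal/mol in electronic energy between the minima at the two ends of the path at B3LYP-D3(BJ)/def2-SVP in the gas phase.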